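Start with the groups in `C[C:8](=O)[N:9](C)/[CH:2]=[C:1](\C)O>>C[C:8](=O)[C@H:2]1[C@:1](C)(O)[N:9]1C`, one molecule on the left and one on the right. What sits at the carbon-carbon double bond? C1 bears a methyl group and a hydroxyl group, and C2 bears one hydrogen and the nitrogen N9. What does that nitrogen carry? It bears a methyl group and the carbonyl carbon C8, and C8 bears a methyl group of its own, so you are looking at an enol whose other alkene carbon carries an amide nitrogen. A carbon-carbon bond forms, a carbon-nitrogen bond forms, a carbon-nitrogen bond breaks and a carbon-carbon double bond becomes a single bond: this pattern the step shares with the other members of its class, steps that start from one molecule, all from two public data sets, all recomputed at one level. Membership goes by the changing bonds and by which of them share an atom, not by what else the molecule bears; the largest member has 10 non-hydrogen atoms. Now put labels on those changes. Where does the acetyl group end up? N9-C8 breaks and C8-C2 forms, which places it on carbon. What does the nitrogen bond to instead? N9-C1 forms, and C1-C2 drops to a single bond. At the saddle point, C8, C2, C1 and N9 form a ring of four atoms. What is new in the product `C[C:8](=O)[C@@H:2]1[N:9](C)[C@@:1]1(C)O`? It holds a three-membered ring of N9, C1 and C2, an aziridine. C1 is a ring carbon bearing the methyl and hydroxyl groups, C2 is a ring carbon bearing hydrogen and the acetyl group, and N9 is a ring nitrogen bearing its methyl group. In this class one molecule passes through the saddle point; its barriers here are measured from the minimum at the reactant end of the path, at B3LYP-D3(BJ)/def2-SVP, gas phase, on that level's own geometries and harmonic frequencies. The zero-point energy is the vibrational energy left at absolute zero; the saddle point's share less the starting point's is added to the electronic barrier. -1.8 kcal/mol: that is the correction of this step, whose barrier is 81.5 kcal/mol in electronic energy and 79.7 kcal/mol with zero-point energy. Counted over 180 of the class's steps, the correction has a median of -2.0 kcal/mol; the middle four fifths reach from -3.8 kcal/mol to -1.2 kcal/mol; the step told here lies inside that range. An estimate for a further step of the class: its electronic barrier with 2.0 kcal/mol taken off, give or take 1.8 kcal/mol; at least four counted steps in five bear that out. Checked on this step itself: 79.5 kcal/mol from the rule, 79.7 kcal/mol from the calculation, a distance of 0.2 kcal/mol, inside the margin.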